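Both members share one skeleton: `C=[C:2]([C:8](C)=O)/[C:3](C)=[N:4]/O` and `C=[C:2]([C:8](C)=O)/[C:3](C)=[N:4]/N`. An acetyl group hangs by its carbonyl carbon C8 on C2, C2 also carries a terminal methylene group, and C3 bears a methyl group and is doubly bonded to N4. In the step, written for the hydroxy member as `C=[C:2]([C:8](C)=O)/[C:3](C)=[N:4]/O>>C=[C:2]=[C:3](C)[N:4](O)[C:8](C)=O`, C8-N4 forms and C8-C2 breaks. C3-C2 rises to a double bond, and C3-N4 drops to a single bond. The reacting atoms C2, C3, N4 and C8 form a ring of four atoms at the transition state. The one change in the pair is the group on N4, a hydroxy group in one member and an amino group in the other. It sits directly on an atom that gains a bond, and it stays there in the products `C=C=C(C)N(O)C(C)=O` and `C=C=C(C)N(N)C(C)=O`.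

From the structures the forecaster reasoned that the deciding matter would be the readiness of N4 to give its lone pair to C8. It reasoned that an amino nitrogen should push electron density toward N4, and that this should make N4 the better nucleophile. The oxygen of the hydroxy group was expected to pull density away from N4, so the new bond should develop less readily there. The forecaster also thought that the acylated product next to oxygen would be the less stabilised one. It therefore expected the amino member to have the lower barrier. The margin was expected to be moderate, since the four-membered arrangement was thought to be the main cost in both members.

A convention for the energies comes in at this point: unless something else is named, an energy here is an electronic energy at ωB97M-V/def2-TZVP on geometries from B3LYP-D3(BJ)/def2-SVP in the gas phase, and a barrier is counted from the minimum at the reactant end of the path. On the order of the two barriers, the blind forecast that the amino member would have the lower barrier holds: the barrier in electronic energy above the minimum at the reactant end of the path at ωB97M-V/def2-TZVP//B3LYP-D3(BJ)/def2-SVP in the gas phase for the hydroxy member, 57.7 kcal/mol, is higher than that for the amino member, 51.6 kcal/mol. From one member to the other, the barrier in electronic energy above the minimum at the reactant end of the path at ωB97M-V/def2-TZVP//B3LYP-D3(BJ)/def2-SVP in the gas phase of the hydroxy member lies 6.1 kcal/mol above that of the amino member. The blind forecast of 3.0 kcal/mol for the gap by which the amino member would lie below the other, both barriers taken in electronic energy above the minimum at the reactant end of the path at ωB97M-V/def2-TZVP//B3LYP-D3(BJ)/def2-SVP in the gas phase, came out 3.1 kcal/mol too small.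

The group stands on N4. The bond to ask about next is C8-N4, the one that N4 gains. In the optimised saddle points, C8-N4 at the transition state of the hydroxy member, 1.52 Å, is shorter than that bond at the transition state of the amino member, 1.56 Å. For the remaining measures of the transition state, the bond orders are of Wiberg's kind, in the IAO basis, at B3LYP-D3(BJ)/def2-SVP. Set side by side, the two members are about the same in the C8-C2 distance, the share of its change in bond order that C8-N4 has made and the share of its change in bond order that C8-C2 has made, all at the transition state. The last question is where the step ends, at the allene with the acetyl group on N4. For the two ends of the path, the reaction energy in electronic energy between the minima at the two ends of the path at ωB97M-V/def2-TZVP//B3LYP-D3(BJ)/def2-SVP in the gas phase for the hydroxy member, 15.7 kcal/mol, is higher than that for the amino member, 11.2 kcal/mol. At the level of the geometries themselves, the hydroxy member has a barrier of 55.0 kcal/mol in electronic energy above the minimum at the reactant end of the path at B3LYP-D3(BJ)/def2-SVP in the gas phase for the hydroxy member. The amino member comes to a barrier of 50.2 kcal/mol in electronic energy above the minimum at the reactant end of the path at B3LYP-D3(BJ)/def2-SVP in the gas phase for the amino member.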